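`C[C:2]#[N+:3][S-:6].O=C/[CH:8]=[CH:7]/c1ccco1`

The two reactions differ in one group, the one on C2: the methyl member carries a methyl group there, the hydrogen member a hydrogen atom. The methyl member is drawn as `C[C:2]#[N+:3][S-:6].O=C/[CH:8]=[CH:7]/c1ccco1>>C[C:2]1=[N:3][S:6][C@@H:7](c2ccco2)[C@@H:8]1C=O`, the hydrogen member as `[CH:2]#[N+:3][S-:6].O=C/[CH:8]=[CH:7]/c1ccco1>>O=C[C@H:8]1[CH:2]=[N:3][S:6][C@@H:7]1c1ccco1`. Both start from the same aldehyde, `O=C/[CH:8]=[CH:7]/c1ccco1`, and the other reactant differs at that one carbon, `C[C:2]#[N+:3][S-:6]` against `[CH:2]#[N+:3][S-:6]`. Reading the labels, C2-C8 forms, S6-C7 forms, C2-N3 drops to a double bond, and C8-C7 drops to a single bond. The product `CC1=NS[C@@H](c2ccco2)[C@@H]1C=O` holds a five-membered ring. The group that varies sits directly on an atom that gains a bond.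

What has to be known before anything can be said about that group? Does it alter the barrier at all, and in which direction? Does it touch both new bonds at the transition state, or one of them? Where does each step end?

An energy means little until its terms are fixed: barriers are counted from the separated molecules; unless something else is named they are given in electronic energy, in the gas phase, at ωB97M-V/def2-TZVP//B3LYP-D3(BJ)/def2-SVP. In the calculation, from the hydrogen member to the methyl member the barrier in electronic energy above the separated molecules at ωB97M-V/def2-TZVP//B3LYP-D3(BJ)/def2-SVP in the gas phase goes down by 1.6 kcal/mol, from 6.9 kcal/mol to 5.3 kcal/mol.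

A barrier alone leaves the transition states unseen, and they need terms of their own: charges are IAO charges and bond orders are Wiberg bond orders in the IAO basis, at B3LYP-D3(BJ)/def2-SVP. How far along the path do the two structures stand? On the computed path, the transition state is early in both members.

What of C2-C8, the new bond at the changed atom itself, and what of the charges on S6, C8 and C7? In the optimised structures, the two members are about the same in the C2-C8 distance, the charge on S6, the charge on C8 and the charge on C7, all at the transition state. A sceptic takes that as the finding and moves on to what remains. Does the atom carrying the change look any different? The charge on C2 at the transition state of the methyl member, 0.16 e, is more positive than that at the transition state of the hydrogen member, -0.02 e.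

The other new bond has still to be measured. How long is S6-C7 in each transition state? S6-C7 at the transition state of the methyl member, 2.69 Å, is shorter than that bond at the transition state of the hydrogen member, 2.88 Å.

Does the barrier go along with the S6-C7 distance in this pair?

In this pair the lower barrier in electronic energy above the separated molecules at ωB97M-V/def2-TZVP//B3LYP-D3(BJ)/def2-SVP in the gas phase goes with the shorter S6-C7 distance at the transition state.

Where does each step end? In the computed end points, the reaction energy in electronic energy between the separate, relaxed molecules of the two sides at ωB97M-V/def2-TZVP//B3LYP-D3(BJ)/def2-SVP in the gas phase for the hydrogen member, -44.7 kcal/mol, is lower than that for the methyl member, -41.4 kcal/mol.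

One check is left: how far does the effect hang on the method? The barrier in electronic energy above the separated molecules at B3LYP-D3(BJ)/def2-SVP in the gas phase for the hydrogen member, 2.2 kcal/mol, is higher than that for the methyl member, 0.4 kcal/mol.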